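Read as drawn, `CC(=O)[N-:9][N+:7](C)=[CH2:3].O=C[CH:4]=[CH2:5]>>CC(=O)[N:9]1[N:7](C)[CH2:3][C@H:4](C=O)[CH2:5]1` places an acetyl group on N9, a methyl group on N7 and a formyl group on C4, while C3 and C5 are unsubstituted methylene ends. The step drawn here, read from left to right, is a 1,3-dipolar cycloaddition of an azomethine imine to an alkene. The azomethine imine `[CH2:3]=[N+:7](C)[N-:9]C(C)=O` contains an open chain of three heavy atoms, N9, N7 and C3. Its central atom, N7, carries the formal positive charge and is doubly bonded to the methylene carbon C3. N9 carries the formal negative charge, is singly bonded to N7 and is acylated by the acetyl group. The two ends of this chain, C3 and N9, are the atoms that take up new bonds. The alkene `[CH2:5]=[CH:4]C=O` has two reacting carbons: C4 bears the formyl group and one hydrogen, and C5 is a terminal carbon with two hydrogens. Two bonds form in this step. C3-C4 joins the methylene end of the azomethine imine to the alkene carbon that bears the formyl group, and N9-C5 joins the acylated nitrogen to the terminal alkene carbon. In the same step, C3-N7 drops to a single bond and C4-C5 drops to a single bond. The product `CC(=O)[N:9]1[CH2:5][C@@H:4](C=O)[CH2:3][N:7]1C` holds a new five-membered ring of N9, N7, C3, C4 and C5, with its two nitrogens adjacent; both are now formally neutral, N9 bears the acetyl group, N7 bears the methyl group, and C4 is a stereocentre bearing the formyl group. The transition state computed for this step has the exo shape, with the formyl group s-trans to the C4-C5 double bond. On geometries from B3LYP-D3(BJ)/def2-SVP throughout: electronic energies in the gas phase, with barriers from the complex of the two partners. Counted from the separated molecules this step's barrier at B3LYP-D3(BJ)/def2-SVP is 1.6 kcal/mol: the two first bind to a complex 3.1 kcal/mol below them, and it is from that complex that the climb to the saddle point starts; so the barriers here count from it. One caution: in a basis of this size each partner borrows the other's basis functions once the two are close, which lowers the complex and the transition state by a few kcal/mol against the separated molecules (basis-set superposition). The barrier of this step: 4.7 kcal/mol at B3LYP-D3(BJ)/def2-SVP; 7.0 kcal/mol at B3LYP-D3(BJ)/def2-TZVP; the move, +2.3 kcal/mol. In its class, 133 steps computed alike, the same change comes to +2.3 kcal/mol in the median and to between +1.6 kcal/mol and +2.9 kcal/mol in eight of ten: this step lies inside that span. What to allow for on a next step of this class computed alike: 0.7 kcal/mol around the barrier at B3LYP-D3(BJ)/def2-SVP with the class's median added, as in eight of ten or more of these steps. For this step too the sum came within the allowance: 7.0 kcal/mol, 0.0 kcal/mol from its barrier at B3LYP-D3(BJ)/def2-TZVP; without the median added the miss is 2.3 kcal/mol; this step is itself among the 133 steps counted.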